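At the reactant end of the path, before any bond has started to change, there are two intact molecules, and the step that links them to the product is `[cH:1]1[cH:5][n:10][n:3][cH:8][n:7]1.C[Se][CH:4]=[CH2:6]>>C[Se][C@H:4]1[C@H:5]2[CH:1]=[N:7][C@H:8]([N:3]=[N:10]2)[CH2:6]1`. The step drawn here, read from left to right, is a Diels-Alder reaction of an azine with an alkene.

What is the azine? It is a triazine, `[cH:1]1[cH:5][n:10][n:3][cH:8][n:7]1`, a six-membered ring of three carbons and three nitrogens. Walking round it gives C1, C5, N10, N3, C8, N7 and back to C1. N10 and N3 are neighbours, while N7 stands alone between C8 and C1. Each of the three ring carbons carries one hydrogen and no other group.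

What is the alkene? It is methyl vinyl selenide, `[CH2:6]=[CH:4][Se]C`. Its double bond joins C4 and C6. C4 carries one hydrogen and a selenium atom, and that selenium carries a methyl group. C6 is a methylene end with two hydrogens.

Which atoms meet? Two new bonds form: C5-C4 and C8-C6. C5 and C8 lie opposite each other in the ring, three ring bonds apart by either route. So the selenium-bearing carbon joins C5, whose ring neighbours are C1 and N10, and the methylene end joins C8, whose ring neighbours are the two nitrogens N3 and N7.

What becomes of the other bonds? None of them breaks outright. C4-C6 drops to a single bond. In the ring, C5-N10, N3-C8, C1-C5 and C8-N7 each drop to a single bond, while N10-N3 and C1-N7 each rise to a double bond.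

What stands at the product end? The structure is `C[Se][C@@H:4]1[CH2:6][C@@H:8]2[N:7]=[CH:1][C@H:5]1[N:10]=[N:3]2`, and every atom of both partners stays in it. C5 and C8 are now bridgeheads, each with one hydrogen, linked by three bridges of two atoms each: N10 and N3 with their double bond, C1 and N7 with theirs, C4 and C6 with their single bond. C4 keeps its hydrogen and its selenium group, next to the bridgehead C5. C6 is still a methylene, next to the bridgehead C8. C1 keeps its hydrogen.

How far along the path between these two ends does the saddle point lie?

At B3LYP-D3(BJ)/def2-SVP in the gas phase: electronic energies, counted from the complex of the two partners; a bond's progress is the share made of its change in Wiberg bond order between the path's two ends. 23.9 kcal/mol up to the saddle point, -7.0 kcal/mol from end to end of the path. At the saddle point C5-C4 measures 2.25 Å (bond order 0.34) and C8-C6 measures 2.00 Å (bond order 0.48). There the two forming bonds have come 43% of their way on the mean; in its class, 210 steps computed alike, the median is 42% and eight of ten lie between 39% and 44%: this step lies at the upper edge of that span. Of these steps the half with a reaction energy of -7.0 kcal/mol or under has its saddle points at a median of 41%, the other half at 43%: in this class the bonds have come less far at the saddle points of the more downhill steps; this step is of the more downhill half. Its class beside two others computed alike, in the order of their median reaction energies; each gives that median and the median of how far the bonds have come at the saddle points: a diimide reduction of an alkyne, 67 steps: -89.5 kcal/mol, 15%; a hetero-Diels-Alder reaction of a heterodiene with an alkene, 165 steps: -29.0 kcal/mol, 35%; this step's class, 210 steps: -7.0 kcal/mol, 42%. This step's reaction energy is better taken from ωB97M-V/def2-TZVP, which on the same geometries gives -12.8 kcal/mol. At ωB97M-V/def2-TZVP the median reaction energy for this step's class would be about -13 kcal/mol in place of -7.0 kcal/mol.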